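`COC(=O)[C:5]1=[C:7](c2ccccc2Cl)[C@H:8]2O[C@@H:4]1[CH:3]=[CH:6]2`

Look at the two bridgehead carbons, C4 and C8, which the ring oxygen links. Next to C4 you find C5, carrying the ester group; next to C8 you find C7, carrying the chlorophenyl group. C5 and C7 share a double bond. On the other side of the bicycle, C3 and C6 share a double bond with only hydrogens on it. Here is the step as drawn: `COC(=O)[C:5]1=[C:7](c2ccccc2Cl)[C@H:8]2O[C@@H:4]1[CH:3]=[CH:6]2>>COC(=O)[c:5]1[c:7](-c2ccccc2Cl)[cH:8]o[cH:4]1.[CH:6]#[CH:3]`. As drawn, from left to right, this step is a retro-Diels-Alder loss of an alkyne from a 7-oxanorbornadiene to a furan.

What has to happen? C4-C3 and C8-C6 break, so C3 and C6 leave as the alkyne, and the oxygen with C4, C5, C7 and C8 remains as the furan ring.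

What would you forecast from these structures alone? The forecaster reasoned that making the alkyne would cost energy, so the step should end uphill overall. It also expected the ester and the aryl group to temper that cost by stabilising the furan. The forecaster argued that the barrier should sit lower than for an all-carbon analogue because the forming furan ring should already be felt at the saddle point. It expected the ester and the aryl group to help with this too.

So how high is the barrier? Energies are given in electronic energy at ωB97M-V/def2-TZVP//B3LYP-D3(BJ)/def2-SVP in the gas phase, unless something else is named, and a barrier is counted from the reactant at its lowest located minimum. The calculation gives a barrier of 41.4 kcal/mol in electronic energy above the reactant at its lowest located minimum at ωB97M-V/def2-TZVP//B3LYP-D3(BJ)/def2-SVP in the gas phase. The blind forecast of 31.0 kcal/mol for the barrier in electronic energy above the reactant at its lowest located minimum at ωB97M-V/def2-TZVP//B3LYP-D3(BJ)/def2-SVP in the gas phase came out 10.4 kcal/mol too low.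

Now, what happens to that number when you change the level? With the saddle point and the minima on both sides kept as optimised at B3LYP-D3(BJ)/def2-SVP, the barrier in electronic energy above the reactant at its lowest located minimum in the gas phase comes to 37.5 kcal/mol at B3LYP-D3(BJ)/def2-SVP, 40.2 kcal/mol at B3LYP-D3(BJ)/6-31G(d), 42.2 kcal/mol at PBE0-D3(BJ)/def2-TZVP and 41.4 kcal/mol at ωB97M-V/def2-TZVP. You can also read each change as a shift. Going from B3LYP-D3(BJ)/def2-SVP to B3LYP-D3(BJ)/6-31G(d)//B3LYP-D3(BJ)/def2-SVP, in electronic energy in the gas phase, raises the barrier, counted from the reactant at its lowest located minimum, by 2.6 kcal/mol. In the same way, going from B3LYP-D3(BJ)/def2-SVP to PBE0-D3(BJ)/def2-TZVP//B3LYP-D3(BJ)/def2-SVP, in electronic energy in the gas phase, raises the barrier, counted from the reactant at its lowest located minimum, by 4.6 kcal/mol.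

Where does the step lead? The path ends with a reaction energy in electronic energy between the minima at the two ends of the path at ωB97M-V/def2-TZVP//B3LYP-D3(BJ)/def2-SVP in the gas phase that comes to 13.3 kcal/mol. The geometry's own level shows a reaction energy in electronic energy between the minima at the two ends of the path at B3LYP-D3(BJ)/def2-SVP in the gas phase that comes to 10.6 kcal/mol. The two sides, once apart, have a reaction energy in electronic energy between the separate, relaxed molecules of the two sides at ωB97M-V/def2-TZVP//B3LYP-D3(BJ)/def2-SVP in the gas phase that comes to 17.1 kcal/mol. The blind forecast of 9.0 kcal/mol for the reaction energy in electronic energy between the separate, relaxed molecules of the two sides at ωB97M-V/def2-TZVP//B3LYP-D3(BJ)/def2-SVP in the gas phase came out 8.1 kcal/mol too low.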